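`C[C@@H:4](C1CC1)/[CH:2]=[CH:1]\[CH:8]=[CH2:3]`

Notes from the drawing, with a methyl group, a cyclopropyl group and H4 on C4, and a bare methylene end at C3: `C[C@@H:4](C1CC1)/[CH:2]=[CH:1]\[CH:8]=[CH2:3]>>C/[C:4](C1CC1)=[CH:2]\[CH:1]=[CH:8]/[CH3:3]`. As drawn, from left to right, this step is a [1,5]-sigmatropic hydrogen shift.

The reactant is a conjugated diene with a branched carbon on one end. The chain reads C3, C8, C1, C2, C4: C3 is doubly bonded to C8, C8 singly bonded to C1, C1 doubly bonded to C2, and C2 singly bonded to C4. C8, C1 and C2 each carry one hydrogen and nothing else beyond the chain. The C2-C1 double bond is drawn cis, with C4 and C8 on the same side of it. C4 is the saturated carbon of the chain and a stereocentre. Its four groups are methyl, cyclopropyl, H4 and the diene through C2. The cyclopropyl group is a three-carbon ring attached through one of its carbons, and none of its bonds is on the list of changes. The methyl group on C4 stays as drawn too.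

The two atoms that trade the hydrogen are C4 and C3, the two ends of this five-carbon stretch. H4-C4 breaks and H4-C3 forms; these are the only bonds lost or made outright. The remaining four changes sit in the carbon chain. C4-C2 rises to a double bond. C2-C1 drops to a single bond. C1-C8 rises to a double bond. C8-C3 drops to a single bond.

New in the product: C3 is a methyl end holding the former H4, and C4 is a doubly bonded carbon bearing the methyl and cyclopropyl groups, with its stereocentre gone. The double bond between C1 and C8 is drawn cis, and across the double bond between C4 and C2 the methyl group is drawn cis to C1.

Counted from the reactant at its lowest located minimum; in this class one molecule passes through the saddle point; all at B3LYP-D3(BJ)/def2-SVP, geometries and harmonic frequencies too, as an ideal gas at 298.15 K and 1 atm. Added here are the changes in zero-point energy and thermal enthalpy and the entropy term, which is minus the temperature times the change in entropy. 35.9 kcal/mol in electronic energy, 34.4 kcal/mol in free energy: a correction of -1.5 kcal/mol. 610 reactions of the class are counted: their median correction is -1.9 kcal/mol, and four of five run from -2.9 kcal/mol to -1.1 kcal/mol; here it lies inside that range. A margin of 1.0 kcal/mol around the electronic barrier less 1.9 kcal/mol took in at least four in five of these reactions: keep it for a further reaction. Here: 35.9 kcal/mol less 1.9 kcal/mol leaves 34.0 kcal/mol, against 34.4 kcal/mol computed: 0.4 kcal/mol apart, inside the margin.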